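`C[C:7](C)=[CH:1][CH2:3][O:8][S@@:6](=O)c1ccc([N+](=O)[O-])cc1`

Which bond has to be made and which has to be broken among C7, S6, C3 and O8 in this reaction, `C[C:7](C)=[CH:1][CH2:3][O:8][S@@:6](=O)c1ccc([N+](=O)[O-])cc1>>C[C:7](C)([CH:1]=[CH2:3])[S@:6](=O)(c1ccc([N+](=O)[O-])cc1)=[O:8]`?

As drawn, from left to right, this step is a [2,3] rearrangement of an allyl sulfinate to an allyl sulfone.

C7-S6 forms and C3-O8 breaks.

What does the allyl sulfinate carry at its reacting atoms? S6 bears a doubly bonded oxygen, O8 and a benzene ring with a nitro group at the position opposite S6, and the drawing fixes the configuration at S6. O8 is joined by single bonds to S6 and to C3. C3 is a methylene carbon bonded to C1, a carbon with one hydrogen. C1 is doubly bonded to C7, and C7 carries two methyl groups.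

What becomes of the carbon chain? C7-C1 drops to a single bond and C1-C3 rises to a double bond. The chain is now joined to sulfur through C7, and C3 is the terminal methylene carbon of a vinyl group on C7.

What becomes of the sulfur? O8-S6 rises to a double bond. In the allyl sulfone, S6 bears two doubly bonded oxygens, the benzene ring and C7. C7 there is bonded to S6, C1 and both methyl carbons.

Which atoms make up the ring at the saddle point? The reacting atoms C7, C1, C3, O8 and S6 form a ring of five atoms there.

No structure was relaxed in a solvent model: each such model acts on the gas-phase geometries as they are; one level serves throughout, B3LYP-D3(BJ)/def2-SVP, and the energies are electronic; barriers are heights above the reactant at its lowest located minimum. For this step the calculation gives a barrier of 25.8 kcal/mol in a conductor-like polarizable continuum model of acetonitrile and of 26.7 kcal/mol in the SMD (solvation model based on density) continuum model of acetonitrile, a shift of +0.9 kcal/mol with the change of model. Looking at all 96 counted steps of this class, eight of ten shifts lie from +0.3 kcal/mol to +0.9 kcal/mol, around a median of +0.5 kcal/mol; this step, itself counted, lies at the upper edge of that span. For a further step that belongs to this class, the barrier in the conductor-like model of acetonitrile plus 0.5 kcal/mol serves as the estimate of the one in the SMD model of acetonitrile, the margin being 0.4 kcal/mol, the span's greatest distance from the median; what the margin covers is the shift's spread among the counted steps, not a model's error; more than half of the median shift is margin here (0.4 kcal/mol of 0.5 kcal/mol): the direction carries to a further step, the size much less so. Carried out on this step, the rule gives 25.8 kcal/mol plus 0.5 kcal/mol, that is 26.3 kcal/mol; the calculation in the SMD model of acetonitrile gives 26.7 kcal/mol, so that 0.4 kcal/mol lies between the two, inside the margin; with nothing added the gap would be 0.9 kcal/mol.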